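Start with what the forecaster could see, and what not. It saw the drawn structures, `C1CCN([C:4]2=[CH:5][CH:9]=[CH:8]C[CH2:2]2)C1` and `C1CCN([C:4]2=[CH:2]C[CH2:8][CH:9]=[CH:5]2)C1`, the list of bonds that change, and the method to be used. It saw no energy, no length, no bond order. You can read the same things off the drawing yourself. A six-membered carbon ring carries a pyrrolidine nitrogen on C4. H2 sits on the saturated carbon C2. The H2-C2 bond breaks and the H2-C8 bond forms. In the same step C2-C4 rises to a double bond and C5-C9 rises to a double bond, whereas C4-C5 drops to a single bond and C9-C8 drops to a single bond.

How did the reasoning go from there? The forecaster pictured a single hydrogen shift from one end of the carbon chain to the other. It reasoned that the six-membered ring spreads the two ends apart (a mistaken premise, since the ring ties C2 and C8 together through a single methylene group), so that the hydrogen would have a long gap to bridge at a cost in barrier. The forecaster argued that the nitrogen lone pair should feed the diene and should trim the barrier somewhat. The forecaster thought that the two bonds to H2 are of like strength, so the hydrogen should sit roughly midway. Both partial bonds were expected to be stretched, and the breaking one was expected to be marginally the shorter. The forecaster concluded that the transition state should be central.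

Now to the calculation, and geometry comes before energy. Where does H2 begin and end? The optimised path has an H2-C2 distance of 1.11 Å at the reactant end of the path, and it finishes with an H2-C8 distance of 1.11 Å at the product end of the path. What lies between? At the saddle point you find an H2-C8 distance of 1.50 Å at the transition state. On that forming bond, the forecast of 1.46 Å for H2-C8 is 0.04 Å shorter than the calculated value and counts as a hit. The other contact of the hydrogen shows an H2-C2 distance of 1.53 Å. The forecast of 1.43 Å for H2-C2 is 0.10 Å shorter than the calculated value and counts as a hit.

How far have the bonds come? A word on terms: by bond order is meant the Wiberg bond order in the IAO basis, by charge the IAO charge, at B3LYP-D3(BJ)/def2-SVP. The hydrogen carries a bond order of 0.44 for H2-C8 at the transition state and a bond order of 0.43 for H2-C2. Around the carbon chain the calculation gives a bond order of 1.31 for C2-C4, a bond order of 1.30 for C4-C5 and a bond order of 1.50 for C5-C9. Counted as progress, on average the two forming and breaking bonds stand at 51% of their change in bond order. As for the course of the path, the path runs in one stage, and along the path H2-C2 and H2-C8 change together. Regarding the place of the saddle point, the blind forecast that the transition state would be central holds: the saddle point is central.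

What remains is the height. Note the convention: unless something else is named, an energy here is an electronic energy at ωB97M-V/def2-TZVP on geometries from B3LYP-D3(BJ)/def2-SVP in the gas phase, and a barrier is counted from the reactant at its lowest located minimum. The two sides are separated by a reaction energy of 2.9 kcal/mol in electronic energy between the separate, relaxed molecules of the two sides at ωB97M-V/def2-TZVP//B3LYP-D3(BJ)/def2-SVP in the gas phase. The climb to the saddle point comes out as a barrier of 45.3 kcal/mol in electronic energy above the reactant at its lowest located minimum at ωB97M-V/def2-TZVP//B3LYP-D3(BJ)/def2-SVP in the gas phase. Set against this number, the blind forecast of 36.0 kcal/mol for the barrier in electronic energy above the reactant at its lowest located minimum at ωB97M-V/def2-TZVP//B3LYP-D3(BJ)/def2-SVP in the gas phase lies 9.3 kcal/mol under the calculated value.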